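Student: How close can somebody come to the transition state of this ring expansion from the drawn structures alone?

Tutor: Let us begin with what the forecaster could see. It had the reactant `[H]/[O+:1]=[C-:2]/[CH:3]1N(O)[CH:5]=[N:4]1`, the product `On1[cH:5][n:4][c:2]([OH:1])[cH:3]1`, the list of bonds that change, and the method that was going to be used. It had no energy and no distance from the calculation.

The drawing itself says a good deal. In the reactant C2 stands outside a ring of four atoms, attached to the ring carbon C3 and carrying the hydroxyl oxygen O1. N4 is bonded to C3 and to C5 inside that ring. In the product C2 has become a ring member, and the ring has five atoms. To get there, C2-N4 forms and C3-N4 breaks. The three atoms C2, C3 and N4 make up the small ring of the transition state.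

Now the reasoning. The forecaster pictured the step as a shift of N4 from C3 onto a carbene carbon. It reasoned that the hydroxyl group on C2 would steady that carbon and make the shift somewhat harder than for a bare carbene. Against this, the forecaster thought that the lone pair of N4 would reach C2 without much reshaping of the molecule. The forecaster judged that the C3-N4 bond would be weak in the small ring. It also expected a very large release of energy. From these points it expected an easy climb. The forecaster inferred that the transition state would still look like the reactant, with C2-N4 expected to be long and C3-N4 expected to be stretched only slightly.

Then comes the calculation, geometry to begin with. At the start it gives C3-N4 at 1.50 Å at the reactant end of the path. At the saddle point it gives 1.95 Å for C2-N4 and 1.89 Å for C3-N4 at the transition state. For the bond orders a convention is needed: bond orders are Wiberg bond orders in the IAO basis and charges are IAO charges, at B3LYP-D3(BJ)/def2-SVP. By that measure, on average the two forming and breaking bonds stand at 35% of their change in bond order at the transition state. As for the course of the path, the path has a single stage.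

For the energies, the level is ωB97M-V/def2-TZVP//B3LYP-D3(BJ)/def2-SVP in the gas phase and the energies are given in electronic energy, unless something else is named; a barrier is counted from the minimum at the reactant end of the path. The calculation gives a barrier of 28.8 kcal/mol in electronic energy above the minimum at the reactant end of the path at ωB97M-V/def2-TZVP//B3LYP-D3(BJ)/def2-SVP in the gas phase. Across the whole step it gives a reaction energy of -88.5 kcal/mol in electronic energy between the minima at the two ends of the path at ωB97M-V/def2-TZVP//B3LYP-D3(BJ)/def2-SVP in the gas phase.

Now the verdicts, one guess at a time. On the place of the saddle point along the path, the blind forecast that the transition state would be early holds: this is an early transition state. On the new bond, the blind forecast of 2.05 Å for C2-N4 at the transition state came out 0.10 Å too long, which counts as a hit. On the bond that opens the small ring, the forecast of 1.66 Å for C3-N4 came out 0.23 Å too short. On the height of the climb, the blind forecast of 9.0 kcal/mol for the barrier in electronic energy above the minimum at the reactant end of the path at ωB97M-V/def2-TZVP//B3LYP-D3(BJ)/def2-SVP in the gas phase came out 19.8 kcal/mol too low.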